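How do I follow this reaction from the structures through to the product?

Start by writing it down and reading what the drawing gives you: `[CH2:4]=[N+:8]=[N-:7].COC(=O)c1ccc([C:1]#[C:6]C)cc1>>COC(=O)c1ccc([C:1]2=[C:6](C)[CH2:4][N:8]=[N:7]2)cc1`. Take the alkyne first, `COC(=O)c1ccc([C:1]#[C:6]C)cc1`. Its triple bond runs between C1 and C6, and the two ends carry different groups. C1 is bonded to a benzene ring, and that ring holds an ester group opposite the position where C1 is attached. C6 is bonded to a methyl group. Now the other partner, `[CH2:4]=[N+:8]=[N-:7]`. It is a chain of three atoms: C4 is a methylene end with two hydrogens, N8 stands in the middle with a formal positive charge, and N7 is the far end with a formal negative charge.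

As drawn, from left to right, this step is a 1,3-dipolar cycloaddition of a diazo compound to an alkyne.

Now compare the two sides of the arrow. Two bonds form: C4-C6 joins the methylene carbon to the carbon with the methyl group, and N7-C1 joins the far nitrogen to the carbon with the benzene ring. The product, `COC(=O)c1ccc([C:1]2=[C:6](C)[CH2:4][N:8]=[N:7]2)cc1`, holds a ring of five atoms. Inside that ring, C4-N8 drops to a single bond. C6-C1, a triple bond on the left of the arrow, stands as a double bond on the right. The methyl group stays on C6, and the benzene ring with its ester group stays on C1.

The drawing itself leaves open what the path looks like between the two sides. For the walk along it, unless something else is named, barriers are counted from the complex of the two partners and given in electronic energy, in the gas phase, at B3LYP-D3(BJ)/def2-SVP. The bond orders are of Wiberg's kind, in the IAO basis.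

Where on the path does the transition state lie? The transition state lies at 27% of the stretch of the path in which the bonds change. The two bonds to look at are C4-C6 and N7-C1. 27% of the way along the stretch of the path in which the bonds change, the electronic energy at B3LYP-D3(BJ)/def2-SVP in the gas phase lies 19.8 kcal/mol above the complex of the two partners; C4-C6 measures 2.16 Å (bond order 0.35), N7-C1 measures 2.50 Å (0.19). The climb comes out as a 19.8 kcal/mol barrier at B3LYP-D3(BJ)/def2-SVP in the gas phase, in electronic energy, above the complex of the two partners. Beside it stands a 22.2 kcal/mol barrier at ωB97M-V/def2-TZVP//B3LYP-D3(BJ)/def2-SVP in the gas phase, in electronic energy, above the complex of the two partners.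

How far have the two forming bonds come at the transition state? The two forming bonds have made 25% of their change in bond order at the transition state, on average: by that measure (under 40% early, over 60% late) it is early; where it lies on the way, in per cent of the stretch, is another measure. Which of the two has come further? At the transition state, C4-C6 is further along than N7-C1.

Do the two bonds change together or one after the other? Along the path C4-C6 changes before N7-C1. C4-C6 is half changed at 36% of the stretch of the path in which the bonds change, and N7-C1 is half changed at 62% of that stretch. The path has a single stage.

Look again at C4-C6 and N7-C1. 97% of the way along the stretch of the path in which the bonds change, the electronic energy at B3LYP-D3(BJ)/def2-SVP in the gas phase lies 31.4 kcal/mol below the complex of the two partners; C4-C6 measures 1.51 Å (bond order 1.00), N7-C1 measures 1.57 Å (0.96). From the point at 97% of that stretch the energy has 16.1 kcal/mol yet to fall to the minimum at the product end of the path. The calculation gives a reaction energy of -47.5 kcal/mol at B3LYP-D3(BJ)/def2-SVP in the gas phase, in electronic energy, between the minima at the two ends of the path.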